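`C[C@@H]1[C@@H]2C[C@@H]2[CH2:5][O:7]1`

Three atoms make up the ring in which the bonds change at the saddle point: C5, H5a and H5b. In the reactant `C[C@@H]1[C@@H]2C[C@@H]2[CH2:5][O:7]1` both hydrogens sit on C5, the methylene carbon next to the ring oxygen O7. The whole step reads `C[C@@H]1[C@@H]2C[C@@H]2[CH2:5][O:7]1>>C[C@@H]1[C@@H]2C[C@@H]2[C-:5]=[O+:7]1.[H][H]`.

What must happen to these atoms? C5-H5b breaks and C5-H5a breaks, while H5b-H5a forms, so the two hydrogens leave the same carbon as one molecule, `[H][H]`. What stays is `C[C@H]1[O+:7]=[C-:5][C@H]2C[C@H]21`, drawn with a negative formal charge on C5 and a positive one on O7. Between these two atoms the drawing changes as well: O7-C5 rises to a double bond.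

Where do the structures behind the energies come from? The saddle point and the minima on either side of it were optimised at B3LYP-D3(BJ)/def2-SVP in the gas phase. Each further level is a single point on those geometries.

Before any height is named, the convention has to be fixed: energies are given in electronic energy at B3LYP-D3(BJ)/def2-SVP in the gas phase, unless something else is named, and a barrier is counted from the minimum at the reactant end of the path.

How high is the climb for pulling two hydrogens off one carbon, and how does the number move when the level changes? For this step, on the geometries optimised at B3LYP-D3(BJ)/def2-SVP, the saddle point's and those of the minima on both sides, the barrier in electronic energy above the minimum at the reactant end of the path in the gas phase comes to 84.1 kcal/mol at B3LYP-D3(BJ)/def2-SVP, 84.8 kcal/mol at B3LYP/def2-SVP and 91.2 kcal/mol at M06-2X/def2-TZVP.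

Where does the path end, relative to its start? At the geometry's own level the calculation gives a reaction energy in electronic energy between the minima at the two ends of the path at B3LYP-D3(BJ)/def2-SVP in the gas phase that comes to 72.4 kcal/mol. With the dispersion term left out it gives a reaction energy in electronic energy between the minima at the two ends of the path at B3LYP/def2-SVP//B3LYP-D3(BJ)/def2-SVP in the gas phase that comes to 71.6 kcal/mol. The third level gives a reaction energy in electronic energy between the minima at the two ends of the path at M06-2X/def2-TZVP//B3LYP-D3(BJ)/def2-SVP in the gas phase that comes to 72.1 kcal/mol.

What does the dispersion term do to the barrier of this one saddle point? According to the calculation, at B3LYP-D3(BJ)/def2-SVP, in electronic energy, the D3(BJ) dispersion term moves the barrier, counted from the minimum at the reactant end of the path, by 0.7 kcal/mol, which counts as about the same.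

And what is the shift on going from the geometry's own level to the third one? Here, set against B3LYP-D3(BJ)/def2-SVP, M06-2X/def2-TZVP//B3LYP-D3(BJ)/def2-SVP raises the barrier, counted from the minimum at the reactant end of the path, by 7.1 kcal/mol, both in electronic energy in the gas phase.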